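Let us start with the molecule on the left of the board, `CC[C@:9]1(c2cccc([N+](=O)[O-])c2)[CH2:1][C:2](=O)[O:4]1`. Its ring has four members. C9 carries an ethyl group and a nitrophenyl ring, with the nitro group in the meta position, and it has no hydrogen. C1 is a methylene, joined to C9 on one side and to C2 on the other. C2 is a carbonyl carbon, with the carbonyl oxygen outside the ring, and O4 links C2 back to C9.

The step as drawn is `CC[C@:9]1(c2cccc([N+](=O)[O-])c2)[CH2:1][C:2](=O)[O:4]1>>CC[C:9](c1cccc([N+](=O)[O-])c1)=[CH2:1].O=[C:2]=[O:4]`. As drawn, from left to right, this step is a loss of carbon dioxide from a beta-lactone ([2+2] cycloreversion to an alkene).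

We read the two sides against each other. Two bonds break: C1-C2 and C9-O4. C1-C9 rises to a double bond, and O4-C2 rises to a double bond. The ethyl group and the nitrophenyl ring stay on C9, now an alkene carbon with C1 as its methylene end, while C2 and O4 leave in carbon dioxide.

How high is the saddle point between these two sides, and what does a change of level do to that height? We have one set of structures to work on: the saddle point and the minima on both sides are optimised at B3LYP-D3(BJ)/def2-SVP in the gas phase, and every other level here is a single point on those geometries. Energies are given in electronic energy at B3LYP-D3(BJ)/def2-SVP in the gas phase, unless something else is named, and a barrier is counted from the reactant at its lowest located minimum.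

Two of the other levels share a functional, and we take them one basis set after the other. In electronic energy in the gas phase, the change from B3LYP-D3(BJ)/def2-SVP to M06-2X/6-311+G(d,p)//B3LYP-D3(BJ)/def2-SVP raises the barrier, counted from the reactant at its lowest located minimum, by 5.9 kcal/mol. Next on the board, with the other basis set, in electronic energy in the gas phase, the change from B3LYP-D3(BJ)/def2-SVP to M06-2X/def2-TZVP//B3LYP-D3(BJ)/def2-SVP raises the barrier, counted from the reactant at its lowest located minimum, by 6.1 kcal/mol. The remaining level has a functional of its own, and in electronic energy in the gas phase, the change from B3LYP-D3(BJ)/def2-SVP to ωB97X-D/def2-SVP//B3LYP-D3(BJ)/def2-SVP raises the barrier, counted from the reactant at its lowest located minimum, by 8.0 kcal/mol.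

And the barriers themselves, in the same order? On the geometries optimised at B3LYP-D3(BJ)/def2-SVP, the saddle point's and those of the minima on both sides, the barrier in electronic energy above the reactant at its lowest located minimum in the gas phase comes to 34.1 kcal/mol at B3LYP-D3(BJ)/def2-SVP, 40.0 kcal/mol at M06-2X/6-311+G(d,p), 40.1 kcal/mol at M06-2X/def2-TZVP and 42.1 kcal/mol at ωB97X-D/def2-SVP.

Now the two ends of the path. What separates `CC[C@]1(c2cccc([N+](=O)[O-])c2)CC(=O)O1` from `C=C(CC)c1cccc([N+](=O)[O-])c1` and `O=C=O`? The calculation assigns the step a -8.0 kcal/mol reaction energy in electronic energy between the separate, relaxed molecules of the two sides at B3LYP-D3(BJ)/def2-SVP in the gas phase. Next on the board stands a -7.8 kcal/mol reaction energy in electronic energy between the separate, relaxed molecules of the two sides at M06-2X/6-311+G(d,p)//B3LYP-D3(BJ)/def2-SVP in the gas phase. Beside it we write a -8.8 kcal/mol reaction energy in electronic energy between the separate, relaxed molecules of the two sides at M06-2X/def2-TZVP//B3LYP-D3(BJ)/def2-SVP in the gas phase. The remaining level gives a -3.5 kcal/mol reaction energy in electronic energy between the separate, relaxed molecules of the two sides at ωB97X-D/def2-SVP//B3LYP-D3(BJ)/def2-SVP in the gas phase.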